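The forecaster saw the drawn structures, the list of bonds that change, the level and the medium; it saw no number of the calculation. The reaction in view is `CC(C)C[C@@H:6]1[C:7](C)=[CH:8][C:1]1=O>>CC(C)C/[CH:6]=[C:7](\C)[CH:8]=[C:1]=O`. The step drawn here, read from left to right, is an electrocyclic ring opening of a cyclobutenone to a vinylketene. The reactant has a four-membered ring of C1, C6, C7 and C8. C1 carries the carbonyl oxygen, C6 carries a hydrogen and the isobutyl group, C7 carries a methyl group, and C8 carries a hydrogen. The ring holds one carbon-carbon double bond, between C7 and C8. In the product the ring is gone: C1-C6 breaks, C7-C6 rises to a double bond, C1-C8 rises to a double bond, and C8-C7 drops to a single bond. The open chain runs from the isobutyl group through the new alkene to the ketene unit.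

From these structures the forecaster reasoned that opening the four-membered ring would release energy and that the new alkene would gain conjugation with the ketene. It expected a weak ketene carbonyl and the loss of a cyclic pi system to oppose that gain, but both premises are mistaken: a ketene's carbonyl bond is short and strong, and the ring, being saturated at C6, has only an enone and no cyclic pi system. The forecaster concluded that the step should be close to thermoneutral. The forecaster assumed that the unsubstituted ring would provide a reference barrier. It reasoned that the alkyl groups on C6 and C7 would bring this barrier somewhat lower by stabilising the developing alkene and the partly diradicaloid electron distribution of the transition state. The forecaster argued that a step near thermoneutral should have a central transition state. It pictured C1-C6 stretched far past bonding distance at that point, with the pi reorganisation only partly complete.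

How high is the climb, and how long is the breaking bond at its top? What follows is electronic energy at ωB97M-V/def2-TZVP on geometries from B3LYP-D3(BJ)/def2-SVP in the gas phase wherever nothing else is named, with each barrier counted from the minimum at the reactant end of the path. The path runs in one stage. The calculation gives a 27.3 kcal/mol barrier in electronic energy above the minimum at the reactant end of the path at ωB97M-V/def2-TZVP//B3LYP-D3(BJ)/def2-SVP in the gas phase. The blind forecast of 28.0 kcal/mol for the barrier in electronic energy above the minimum at the reactant end of the path at ωB97M-V/def2-TZVP//B3LYP-D3(BJ)/def2-SVP in the gas phase came out 0.7 kcal/mol too high, which counts as a hit. For the overall step the calculation returns a 1.3 kcal/mol reaction energy in electronic energy between the minima at the two ends of the path at ωB97M-V/def2-TZVP//B3LYP-D3(BJ)/def2-SVP in the gas phase.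

Turning to the breaking bond, the optimised structures have a C1-C6 distance of 1.57 Å at the reactant end of the path and a C1-C6 distance of 2.09 Å at the transition state. The forecast of 2.15 Å for C1-C6 came out 0.06 Å too long, which counts as a hit.

The electrons come next. By bond order is meant the Wiberg bond order in the IAO basis, by charge the IAO charge, at B3LYP-D3(BJ)/def2-SVP. At one end of the breaking bond the calculation places 0.37 e on C1 at the reactant end of the path and 0.38 e on C1 at the transition state. The other end, the ring carbon with the isobutyl group, has -0.16 e on C6 at the reactant end of the path and -0.22 e on C6 at the transition state. The breaking bond itself shows a bond order of 0.44 for C1-C6, and C1-C6 has covered 55% of the way to its product bond order. Of the three bonds that change order, the saddle point has a bond order of 1.35 for C1-C8 and a bond order of 1.31 for C7-C6. The remaining one shows a bond order of 1.38 for C8-C7. As to where the saddle point lies along the path, the blind forecast that the transition state would be central holds: the transition state is central.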